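In the step `CO/[CH:5]=[CH:1]/[CH:7]=[CH2:2].C[C:9](c1ccco1)=[S:3]>>CO[C@H:5]1[CH:1]=[CH:7][CH2:2][S:3][C@:9]1(C)c1ccco1`, a methoxy group sits on C5, one end of the diene, and the other end, C2, is an unsubstituted methylene. The inner carbons C1 and C7 each bear one hydrogen. The thiocarbonyl carbon C9 carries a methyl group and a furan ring, and S3 is bonded to C9 alone. Read across the arrow, C5-C9 and C2-S3 are the two new bonds, so the methoxy-bearing carbon is joined to the carbon with the furan ring, and the methylene end to sulfur. C9-S3 drops to a single bond, C1-C7 rises to a double bond, and C5-C1 and C7-C2 drop to single bonds. The product `CO[C@H:5]1[CH:1]=[CH:7][CH2:2][S:3][C@:9]1(C)c1ccco1` holds a six-membered ring with sulfur in it, and C9 still bears the methyl group and the furan ring.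

The step drawn here, read from left to right, is a hetero-Diels-Alder reaction of a diene with a thiocarbonyl compound. At the saddle point the reacting atoms form a ring of six atoms, and the transition state is exo. The saddle point and the minima on both sides were optimised at B3LYP-D3(BJ)/def2-SVP in the gas phase, and every other level here is a single point on those geometries. How far does the barrier differ from level to level, and how high is it at each one?

Energies are given in electronic energy at B3LYP-D3(BJ)/def2-SVP in the gas phase and a barrier is counted from the separated molecules, unless something else is named. Take the dispersion term to begin with: at B3LYP-D3(BJ)/def2-SVP, in electronic energy, the D3(BJ) dispersion term lowers the barrier, counted from the separated molecules, by 12.0 kcal/mol. A change of basis set, with the dispersion term also dropped, comes next: going from B3LYP-D3(BJ)/def2-SVP to B3LYP/6-31G(d)//B3LYP-D3(BJ)/def2-SVP, in electronic energy in the gas phase, raises the barrier, counted from the separated molecules, by 13.2 kcal/mol. Two further levels remain. Going from B3LYP-D3(BJ)/def2-SVP to M06-2X/6-31G(d)//B3LYP-D3(BJ)/def2-SVP, in electronic energy in the gas phase, raises the barrier, counted from the separated molecules, by 3.4 kcal/mol. For the remaining level, going from B3LYP-D3(BJ)/def2-SVP to PBE0-D3(BJ)/def2-SVP//B3LYP-D3(BJ)/def2-SVP, in electronic energy in the gas phase, lowers the barrier, counted from the separated molecules, by 3.0 kcal/mol.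

Now the barriers themselves, beginning at the geometry's own level, where the calculation arrives at a barrier that comes to 7.2 kcal/mol in electronic energy above the separated molecules at B3LYP-D3(BJ)/def2-SVP in the gas phase. Beside it stands a barrier that comes to 19.2 kcal/mol in electronic energy above the separated molecules at B3LYP/def2-SVP//B3LYP-D3(BJ)/def2-SVP in the gas phase. Next stands a barrier that comes to 20.4 kcal/mol in electronic energy above the separated molecules at B3LYP/6-31G(d)//B3LYP-D3(BJ)/def2-SVP in the gas phase. Then comes a barrier that comes to 10.6 kcal/mol in electronic energy above the separated molecules at M06-2X/6-31G(d)//B3LYP-D3(BJ)/def2-SVP in the gas phase. The series closes with a barrier that comes to 4.2 kcal/mol in electronic energy above the separated molecules at PBE0-D3(BJ)/def2-SVP//B3LYP-D3(BJ)/def2-SVP in the gas phase.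

What do the same five levels give for the product against the reactants? The series opens with a reaction energy of -24.7 kcal/mol in electronic energy between the separate, relaxed molecules of the two sides at B3LYP-D3(BJ)/def2-SVP in the gas phase. Beside it stands a reaction energy of -12.6 kcal/mol in electronic energy between the separate, relaxed molecules of the two sides at B3LYP/def2-SVP//B3LYP-D3(BJ)/def2-SVP in the gas phase. Next stands a reaction energy of -12.1 kcal/mol in electronic energy between the separate, relaxed molecules of the two sides at B3LYP/6-31G(d)//B3LYP-D3(BJ)/def2-SVP in the gas phase. Then comes a reaction energy of -32.0 kcal/mol in electronic energy between the separate, relaxed molecules of the two sides at M06-2X/6-31G(d)//B3LYP-D3(BJ)/def2-SVP in the gas phase. The series closes with a reaction energy of -33.5 kcal/mol in electronic energy between the separate, relaxed molecules of the two sides at PBE0-D3(BJ)/def2-SVP//B3LYP-D3(BJ)/def2-SVP in the gas phase.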